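The reactant `[H]/N=C\[CH:2](C)[CH:4](O)[C-:3]=[NH2+:7]` is a chain in which C2 bears a methyl group and an imine carbon, and is bonded to C4. C4 carries a hydroxyl group and is bonded in turn to C3. C3 is drawn with a formal negative charge and a double bond to N7, which is drawn as a positively charged nitrogen with two hydrogens. In the product `[H]/N=C\[CH:2](C)/[C:3]([NH2:7])=[CH:4]\O` the same atoms are joined differently. C2, still carrying its methyl group and its imine carbon, now sits on C3. N7 is drawn as a neutral amino group on C3, and C4 keeps its hydroxyl group at the end of a carbon-carbon double bond. The whole substituted carbon C2 has thus moved from C4 to the neighbouring C3.

Four bonds are involved. C2-C3 forms. C2-C4 breaks. C3-N7 drops to a single bond. C3-C4 rises to a double bond. At the transition state C2, C3 and C4 make up a three-membered ring, and C3-N7 lies outside that ring.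

Several questions are open. How long are the two bonds to C2 where the changes start, and how long where they end? Where on the path does the transition state lie? How high is the barrier? Does the migration pass through one stage or through several?

Two conventions are needed for the walk along the path. On the bonding side, the bond orders are of Wiberg's kind, in the IAO basis. On the energy side, what follows is electronic energy at B3LYP-D3(BJ)/def2-SVP in the gas phase wherever nothing else is named, with each barrier counted from the minimum at the reactant end of the path.

At the reactant end of the stretch the thing to look at is the distance from C2 to each of its two partners, C4 and C3. In the calculation, at 2% of the stretch of the path in which the bonds change the electronic energy at B3LYP-D3(BJ)/def2-SVP in the gas phase is 7.2 kcal/mol above the minimum at the reactant end of the path, with C2-C3 at 2.32 Å (bond order 0.05), C2-C4 at 1.62 Å (0.88).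

The next thing to look at is the top of the profile and its place on the path. As computed, the transition state comes at 52% of the stretch of the path in which the bonds change. As for its character, judged by how far the bond changes have come, the transition state is central. The triangle of C2, C3 and C4 can be inspected at this very place: at 52% of the stretch of the path in which the bonds change the electronic energy at B3LYP-D3(BJ)/def2-SVP in the gas phase is 33.8 kcal/mol above the minimum at the reactant end of the path, with C2-C3 at 2.02 Å (bond order 0.39), C2-C4 at 2.10 Å (0.40).

How high is this point? The path's own profile has a barrier of 33.8 kcal/mol in electronic energy above the minimum at the reactant end of the path at B3LYP-D3(BJ)/def2-SVP in the gas phase. A single-point energy on the same geometries yields a barrier of 38.3 kcal/mol in electronic energy above the minimum at the reactant end of the path at ωB97M-V/def2-TZVP//B3LYP-D3(BJ)/def2-SVP in the gas phase.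

How does each of the two bonds to C2 progress? For the bond being made, C2-C3 reaches half of its change at 59% of the stretch of the path in which the bonds change. For the bond being given up, C2-C4 reaches half of its change at 45% of that stretch. On the number of stages, the path runs in one stage.

What remains is the product end, where the same two distances from C2 are to be read again, along with the energy relative to the starting minimum. There, at 97% of the stretch of the path in which the bonds change the electronic energy at B3LYP-D3(BJ)/def2-SVP in the gas phase is 2.6 kcal/mol below the minimum at the reactant end of the path, with C2-C3 at 1.63 Å (bond order 0.88), C2-C4 at 2.33 Å (0.04).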